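`C=C[N:8]=[N+:6]=[N-:3].CS(=O)(=O)/[CH:4]=[CH:9]/C`

N8-C9 and N3-C4 are the two bonds to make in `C=C[N:8]=[N+:6]=[N-:3].CS(=O)(=O)/[CH:4]=[CH:9]/C>>C=C[N:8]1[N:6]=[N:3][C@@H:4](S(C)(=O)=O)[C@@H:9]1C`. No bond breaks outright as drawn. C9-C4 and N8-N6 each drop to a single bond.

Reading the labels off: N8 is the azide nitrogen that carries the vinyl group, N3 is the terminal nitrogen, and N6 stands between them. On the alkene, C4 carries the methylsulfonyl group and C9 carries the methyl group. In the product, N8, N6, N3, C4 and C9 make a five-membered ring, and the vinyl group stays on N8 with its carbon-carbon double bond untouched.

As drawn, from left to right, this step is a 1,3-dipolar cycloaddition of an azide to an alkene.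

The saddle point and the minima on both sides were optimised at B3LYP-D3(BJ)/def2-SVP, and every other level here is a single point on those geometries. Questions for later me: how high is the barrier at the geometry's own level? What do M06-2X/6-31G(d) and PBE0-D3(BJ)/def2-TZVP give for the same structures? How far does each of those barriers stand from the geometry's own, and in which direction?

The level is B3LYP-D3(BJ)/def2-SVP in the gas phase, the energies are given in electronic energy and a barrier is counted from the separated molecules, unless something else is named. Starting at home, this step has a barrier of 11.6 kcal/mol in electronic energy above the separated molecules at B3LYP-D3(BJ)/def2-SVP in the gas phase. Moving on to the single points, the calculation assigns the same saddle point a barrier of 16.4 kcal/mol in electronic energy above the separated molecules at M06-2X/6-31G(d)//B3LYP-D3(BJ)/def2-SVP in the gas phase. The next entry in my notes is a barrier of 15.8 kcal/mol in electronic energy above the separated molecules at PBE0-D3(BJ)/def2-TZVP//B3LYP-D3(BJ)/def2-SVP in the gas phase.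

Now the other end of the path, the ring product against the two reactants. At the geometry's own level, the step comes with a -33.1 kcal/mol reaction energy in electronic energy between the separate, relaxed molecules of the two sides at B3LYP-D3(BJ)/def2-SVP in the gas phase. The first single point assigns it a -37.5 kcal/mol reaction energy in electronic energy between the separate, relaxed molecules of the two sides at M06-2X/6-31G(d)//B3LYP-D3(BJ)/def2-SVP in the gas phase. The second single point assigns it a -33.9 kcal/mol reaction energy in electronic energy between the separate, relaxed molecules of the two sides at PBE0-D3(BJ)/def2-TZVP//B3LYP-D3(BJ)/def2-SVP in the gas phase.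

One item remains for these notes: the distance of each single-point barrier from the geometry's own level, in the same order. In electronic energy in the gas phase, the change from B3LYP-D3(BJ)/def2-SVP to M06-2X/6-31G(d)//B3LYP-D3(BJ)/def2-SVP raises the barrier, counted from the separated molecules, by 4.8 kcal/mol. For the other single point, in electronic energy in the gas phase, the change from B3LYP-D3(BJ)/def2-SVP to PBE0-D3(BJ)/def2-TZVP//B3LYP-D3(BJ)/def2-SVP raises the barrier, counted from the separated molecules, by 4.2 kcal/mol.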